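Bonds to break in `COC(=O)[C:9]1=[C:1](C(C)C)[N:2](C)[C:6](=[O:8])[C:10]1=[O:5]>>COC(=O)[C:9](/[C:1](C(C)C)=[N:2]/C)=[C:10]=[O:5].[C-:6]#[O+:8]`: N2-C6 and C6-C10, with none to make between atoms that start apart. As drawn, from left to right, this step is a loss of carbon monoxide from a pyrrole-2,3-dione to an imidoylketene.

The reactant is a five-membered ring of one nitrogen and four carbons. Round it: N2 carries a methyl group and is bonded to C1 and C6; C1 carries an isopropyl group and is double-bonded to C9; C9 carries a methyl ester group and is bonded to C10; C10 and C6 are adjacent ring carbonyl carbons, with O5 on C10 and O8 on C6.

Cutting N2-C6 and C6-C10 takes C6 out of the ring with O8 still on it. That pair is the small product, `[C-:6]#[O+:8]`, drawn with a triple bond between C6 and O8, a formal minus on C6 and a formal plus on O8. What remains is an open chain, `C/[N:2]=[C:1](/[C:9](=[C:10]=[O:5])C(=O)OC)C(C)C`, with no ring left in it. N2-C1 rises to a double bond, which makes an imine, and N2 now has two neighbours, C1 and its methyl carbon. C9-C1 drops to a single bond. C10-C9 rises to a double bond. C10 now has two neighbours as well, C9 and O5, and carries a double bond to each of them: the ketene end of the chain.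

Both levels are run on one set of geometries, from B3LYP-D3(BJ)/def2-SVP; the energies are electronic, in the gas phase; by reaction energy is meant the difference between the separate, relaxed molecules of the two sides. For this step the calculation gives a reaction energy of 38.3 kcal/mol at B3LYP/def2-SVP and of 42.4 kcal/mol at B3LYP-D3(BJ)/def2-SVP, a shift of +4.1 kcal/mol. Among the 226 steps counted for this class, the median shift is +3.9 kcal/mol and eight of ten fall between +3.4 kcal/mol and +4.2 kcal/mol; among those counted, this step lies inside that span. For a further step of this class, add 3.9 kcal/mol to its reaction energy at B3LYP/def2-SVP to estimate the one at B3LYP-D3(BJ)/def2-SVP, usually to within 0.5 kcal/mol, as far as that span reaches from the median; that margin is on the change of level alone. For this step the rule yields 38.3 kcal/mol plus 3.9 kcal/mol, that is 42.2 kcal/mol, against 42.4 kcal/mol at B3LYP-D3(BJ)/def2-SVP; the difference, 0.2 kcal/mol, is inside the margin.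

How often such an estimate holds was counted on some computed cases of the class; for further cases it may hold less often.

This step's reaction energy is better taken from ωB97M-V/def2-TZVP, which on the same geometries gives +31.5 kcal/mol.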